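`CC[C@H:3]([CH2:5]c1ccco1)[O:2][C:8](SC)=[S:1]`

Six atoms form the ring in which the bonds change: S1, C8, O2, C3, C5 and H5. They stand in the reaction `CC[C@H:3]([CH2:5]c1ccco1)[O:2][C:8](SC)=[S:1]>>CC/[CH:3]=[CH:5]/c1ccco1.CS[C:8](=[O:2])[SH:1]`.

As drawn, from left to right, this step is a Chugaev elimination.

Which bonds does the drawing ask to change? H5 stands on C5, the carbon joined to the furan ring. O2 links C3 to C8, and S1 is the sulfur doubly bonded to C8, which also carries the methylthio group. Across the ring, H5-S1 forms, while H5-C5 and C3-O2 break. C5-C3 rises to a double bond, drawn trans, with the ethyl group on C3 and the furan ring on C5. O2-C8 rises to a double bond, and C8-S1 drops to a single bond. The two products part, one of them the furyl alkene and the other the molecule that has taken up the former H5 on S1.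

How high does the saddle point of this ring stand? The setting, unless another is named: electronic energy, ωB97M-V/def2-TZVP//B3LYP-D3(BJ)/def2-SVP, the gas phase, with a barrier measured from the reactant at its lowest located minimum. On that count, the calculation assigns the step a barrier of 42.0 kcal/mol at ωB97M-V/def2-TZVP//B3LYP-D3(BJ)/def2-SVP in the gas phase, in electronic energy, above the reactant at its lowest located minimum.

Where else can the count begin? The path has a minimum of its own at its reactant end, and this is a second starting point. The same saddle point then carries a barrier of 38.1 kcal/mol at ωB97M-V/def2-TZVP//B3LYP-D3(BJ)/def2-SVP in the gas phase, in electronic energy, above the minimum at the reactant end of the path.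

What becomes of the number when the geometries stay as they are and the level of theory changes? With the saddle point and the minima on both sides kept as optimised at B3LYP-D3(BJ)/def2-SVP, the barrier in electronic energy above the reactant at its lowest located minimum in the gas phase comes to 36.3 kcal/mol at B3LYP-D3(BJ)/def2-SVP, 37.2 kcal/mol at B3LYP-D3(BJ)/6-31G(d), 42.8 kcal/mol at ωB97X-D/def2-SVP and 42.0 kcal/mol at ωB97M-V/def2-TZVP.

How far does each of the other levels stand from the level of the geometries? With B3LYP-D3(BJ)/def2-SVP as the reference, B3LYP-D3(BJ)/6-31G(d)//B3LYP-D3(BJ)/def2-SVP moves the barrier, counted from the reactant at its lowest located minimum, by no more than 0.9 kcal/mol, in electronic energy in the gas phase: the two values count as about the same. Next, with B3LYP-D3(BJ)/def2-SVP as the reference, ωB97X-D/def2-SVP//B3LYP-D3(BJ)/def2-SVP gives a barrier, counted from the reactant at its lowest located minimum, that is 6.5 kcal/mol higher, in electronic energy in the gas phase.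

Where does the step lead? The step has a 2.7 kcal/mol reaction energy at ωB97M-V/def2-TZVP//B3LYP-D3(BJ)/def2-SVP in the gas phase, in electronic energy, between the minima at the two ends of the path. It also has a 0.9 kcal/mol reaction energy at B3LYP-D3(BJ)/def2-SVP in the gas phase, in electronic energy, between the minima at the two ends of the path.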